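In `Br[C:1]([CH:8]=[CH2:5])=[CH2:4].C[C:7](C1CC1)=[S:3]>>C[C@:7]1(C2CC2)[CH2:4][C:1](Br)=[CH:8][CH2:5][S:3]1` the bonds that have to be made are C4-C7 and C5-S3. C7-S3 drops to a single bond, as do C4-C1 and C8-C5, and C1-C8 rises to a double bond. As drawn, from left to right, this step is a hetero-Diels-Alder reaction of a diene with a thiocarbonyl compound.

The partners can be read off directly. In the diene `[CH2:5]=[CH:8][C:1](=[CH2:4])Br`, C4 and C5 are the two methylene ends, and C1, one of the inner carbons, carries the bromine atom. In the thiocarbonyl compound `C[C:7](=[S:3])C1CC1`, C7 carries a methyl group and a cyclopropyl group and is doubly bonded to S3. In the product `C[C@:7]1(C2CC2)[CH2:4][C:1](Br)=[CH:8][CH2:5][S:3]1` the atoms S3, C7, C4, C1, C8 and C5 make up a ring of six atoms, with the bromine atom still on C1 and the double bond now between C1 and C8. The transition state has the endo shape, with cyclopropyl as the reference group, and its reacting atoms form a ring of six atoms.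

What, then, is the barrier of this saddle point? Is it one number or several, and how far apart do they stand once the level of theory is varied on unchanged geometries? Where does the step end?

Any answer needs a convention: here the level is ωB97M-V/def2-TZVP//B3LYP-D3(BJ)/def2-SVP in the gas phase, energies are told in electronic energy and a barrier is measured from the separated molecules, save where something else is named. For this saddle point the calculation finds a 14.9 kcal/mol barrier at ωB97M-V/def2-TZVP//B3LYP-D3(BJ)/def2-SVP in the gas phase, in electronic energy, above the separated molecules.

The saddle point keeps its geometry while the level changes. Side by side, the barrier in electronic energy above the separated molecules in the gas phase, always with the saddle point and the minima on both sides as optimised at B3LYP-D3(BJ)/def2-SVP, comes to 8.1 kcal/mol at B3LYP-D3(BJ)/def2-SVP, 10.0 kcal/mol at PBE0-D3(BJ)/def2-TZVP, 13.1 kcal/mol at ωB97X-D/def2-SVP and 14.9 kcal/mol at ωB97M-V/def2-TZVP. Each of these can be read against the level at which the geometry was optimised. Taking one pair, from B3LYP-D3(BJ)/def2-SVP to PBE0-D3(BJ)/def2-TZVP//B3LYP-D3(BJ)/def2-SVP the barrier, counted from the separated molecules, rises by 1.9 kcal/mol; both barriers are in electronic energy in the gas phase. For a second pair, from B3LYP-D3(BJ)/def2-SVP to ωB97X-D/def2-SVP//B3LYP-D3(BJ)/def2-SVP the barrier, counted from the separated molecules, rises by 5.0 kcal/mol; both barriers are in electronic energy in the gas phase.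

What remains open is where the step leads. The path ends with a -31.5 kcal/mol reaction energy at ωB97M-V/def2-TZVP//B3LYP-D3(BJ)/def2-SVP in the gas phase, in electronic energy, between the minima at the two ends of the path. The same path shows a -27.8 kcal/mol reaction energy at B3LYP-D3(BJ)/def2-SVP in the gas phase, in electronic energy, between the minima at the two ends of the path.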